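Two bonds have to be made in `[CH2:4]=[N+:1]=[N-:5].CC(=O)c1ccc([C:3]#[C:6]C)cc1>>CC(=O)c1ccc([C:3]2=[C:6](C)[CH2:4][N:1]=[N:5]2)cc1`: C4-C6 and N5-C3. Alongside them, C4-N1 drops to a single bond, and C6-C3 goes from the triple bond of the drawn starting material to the double bond of the drawn ring. The step drawn here, read from left to right, is a 1,3-dipolar cycloaddition of a diazo compound to an alkyne. Reading the drawing the way a bench chemist does, C4 is the methylene carbon of the diazo compound, N5 is its end nitrogen, and N1 is bonded to both. C3 carries the benzene ring with its acetyl group, and C6 carries the methyl group. The product ring has five atoms: C3, C6, C4, N1 and N5.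

At the saddle point the reacting atoms form a ring of five atoms. That saddle point and the minima on both sides were optimised at B3LYP-D3(BJ)/def2-SVP in the gas phase, and every other level here is a single point on those geometries. Anyone planning this reaction from a paper meets a barrier at one level, so the questions are plain. How high is the barrier at the geometry's own level? What does each other level give? And what is the gap between each of them and the geometry's own level?

For the energies below, the setting, unless another is named: electronic energy, B3LYP-D3(BJ)/def2-SVP, the gas phase, with a barrier measured from the complex of the two partners.

The geometry's own level comes out with a 19.6 kcal/mol barrier in electronic energy above the complex of the two partners at B3LYP-D3(BJ)/def2-SVP in the gas phase. Swap the basis set alone, on those same geometries, and the result is an 18.2 kcal/mol barrier in electronic energy above the complex of the two partners at B3LYP-D3(BJ)/6-31G(d)//B3LYP-D3(BJ)/def2-SVP in the gas phase. Keep the geometry's basis set and bring in a second functional, and the answer is an 18.5 kcal/mol barrier in electronic energy above the complex of the two partners at PBE0-D3(BJ)/def2-SVP//B3LYP-D3(BJ)/def2-SVP in the gas phase. A further level on those geometries changes functional and basis set in one go and returns a 22.0 kcal/mol barrier in electronic energy above the complex of the two partners at M06-2X/6-311+G(d,p)//B3LYP-D3(BJ)/def2-SVP in the gas phase. The next functional, back on the geometry's basis set, yields a 22.6 kcal/mol barrier in electronic energy above the complex of the two partners at ωB97X-D/def2-SVP//B3LYP-D3(BJ)/def2-SVP in the gas phase. The final level on those geometries keeps that functional and swaps the basis set, which gives a 22.7 kcal/mol barrier in electronic energy above the complex of the two partners at ωB97X-D/6-311+G(d,p)//B3LYP-D3(BJ)/def2-SVP in the gas phase.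

Now the other end of the path. The geometry's own level has a reaction energy that comes to -47.8 kcal/mol in electronic energy between the minima at the two ends of the path at B3LYP-D3(BJ)/def2-SVP in the gas phase, and the swap of basis set alone has a reaction energy that comes to -51.5 kcal/mol in electronic energy between the minima at the two ends of the path at B3LYP-D3(BJ)/6-31G(d)//B3LYP-D3(BJ)/def2-SVP in the gas phase. The second functional shows a reaction energy that comes to -56.9 kcal/mol in electronic energy between the minima at the two ends of the path at PBE0-D3(BJ)/def2-SVP//B3LYP-D3(BJ)/def2-SVP in the gas phase, and the level that changes both shows a reaction energy that comes to -48.6 kcal/mol in electronic energy between the minima at the two ends of the path at M06-2X/6-311+G(d,p)//B3LYP-D3(BJ)/def2-SVP in the gas phase. The final pair shows a reaction energy that comes to -54.3 kcal/mol in electronic energy between the minima at the two ends of the path at ωB97X-D/def2-SVP//B3LYP-D3(BJ)/def2-SVP in the gas phase and a reaction energy that comes to -51.6 kcal/mol in electronic energy between the minima at the two ends of the path at ωB97X-D/6-311+G(d,p)//B3LYP-D3(BJ)/def2-SVP in the gas phase.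

Back to the barriers, each set against the geometry's own level, in the same order. For the swap of basis set alone, in electronic energy in the gas phase, the change from B3LYP-D3(BJ)/def2-SVP to B3LYP-D3(BJ)/6-31G(d)//B3LYP-D3(BJ)/def2-SVP lowers the barrier, counted from the complex of the two partners, by 1.4 kcal/mol. For the second functional, in electronic energy in the gas phase, the change from B3LYP-D3(BJ)/def2-SVP to PBE0-D3(BJ)/def2-SVP//B3LYP-D3(BJ)/def2-SVP lowers the barrier, counted from the complex of the two partners, by 1.1 kcal/mol. For the level that changes both, in electronic energy in the gas phase, the change from B3LYP-D3(BJ)/def2-SVP to M06-2X/6-311+G(d,p)//B3LYP-D3(BJ)/def2-SVP raises the barrier, counted from the complex of the two partners, by 2.4 kcal/mol. For the next functional on the geometry's basis set, in electronic energy in the gas phase, the change from B3LYP-D3(BJ)/def2-SVP to ωB97X-D/def2-SVP//B3LYP-D3(BJ)/def2-SVP raises the barrier, counted from the complex of the two partners, by 3.0 kcal/mol. For that functional with its basis set swapped, in electronic energy in the gas phase, the change from B3LYP-D3(BJ)/def2-SVP to ωB97X-D/6-311+G(d,p)//B3LYP-D3(BJ)/def2-SVP raises the barrier, counted from the complex of the two partners, by 3.1 kcal/mol.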